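`C[C@@H:8]1[CH:4]=[C:2](c2cccc([N+](=O)[O-])c2)[CH2:1][S:9]1(=O)=O`

Which of the bonds C8-S9, C1-S9, C8-C4, C2-C1 and C4-C2 have to change in `C[C@@H:8]1[CH:4]=[C:2](c2cccc([N+](=O)[O-])c2)[CH2:1][S:9]1(=O)=O>>C/[CH:8]=[CH:4]\[C:2](c1cccc([N+](=O)[O-])c1)=[CH2:1].O=[S:9]=O`, and what barrier does this step have?

As drawn, from left to right, this step is a cheletropic loss of sulfur dioxide from a 3-sulfolene to a diene.

Two bonds break: C8-S9 and C1-S9. They are the two links from sulfur to carbon in the ring, and with both of them lost S9 leaves with its two oxygen atoms as sulfur dioxide. No bond forms between atoms that were apart in the reactant, and the other three changes lie along the chain C8, C4, C2, C1, which the reactant already holds. C8-C4 rises to a double bond. C2-C1 rises to a double bond. C4-C2 drops to a single bond.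

The reactant is a five-membered ring of S9, C1, C2, C4 and C8. S9 is a sulfone sulfur, with two oxygen atoms doubly bonded to it and with C1 and C8 as its carbon neighbours. C1 is a methylene group between S9 and C2. C2 carries the aryl group, a phenyl ring with a nitro group at the meta position. C4 bears one hydrogen. C8 bears one hydrogen and a methyl group, and it is the one stereocentre of the reactant as drawn.

In the diene the ring is open and the stereocentre is gone: C1 is a terminal methylene on the aryl-bearing C2, and the new double bond at C8 is drawn cis, with the methyl group and C2 on the same side.

Barriers from the reactant at its lowest located minimum, in electronic energy, in the gas phase, on geometries optimised at B3LYP-D3(BJ)/def2-SVP.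

Between B3LYP-D3(BJ)/def2-SVP and B3LYP-D3(BJ)/def2-TZVP this step's barrier moves by +5.2 kcal/mol: from 23.4 kcal/mol to 28.6 kcal/mol.

Of its class 477 steps are computed alike: for them that move has a median of +5.2 kcal/mol, and eight of ten lie between +3.7 kcal/mol and +6.3 kcal/mol: this step lies inside that span.

What to allow for on a next step of this class computed alike: 1.5 kcal/mol around the barrier at B3LYP-D3(BJ)/def2-SVP with the class's median added, as in eight of ten or more of these steps.

For this step the sum is 28.6 kcal/mol and the barrier at B3LYP-D3(BJ)/def2-TZVP 28.6 kcal/mol: 0.0 kcal/mol apart, within the allowance. This step's barrier is better taken from ωB97M-V/def2-TZVP, which on the same geometries gives 37.6 kcal/mol.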